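The forecaster worked blind. It saw the structures, the bonds that change, the level, the medium and the question put to it, and it saw no number from the calculation. The step on its desk was `C[C:4]#[N+:9][CH2-:6].C[C:7]#[C:2]c1ccccc1Cl>>C[C:4]1=[N:9][CH2:6][C:2](c2ccccc2Cl)=[C:7]1C`. The step drawn here, read from left to right, is a 1,3-dipolar cycloaddition of a nitrile ylide to an alkyne. Partner A is `[CH2-:6][N+:9]#[C:4]C`, which bears C4, C6 and N9, and partner B is `C[C:7]#[C:2]c1ccccc1Cl`, which bears C2 and C7.

Start with what the drawing offers. Partner A is a short chain: a methyl group on C4, a triple bond from C4 to N9, and the methylene carbon C6 on N9, with a positive charge drawn on N9 and a negative charge on C6. Partner B has its triple bond between C7 and C2, with a methyl group on C7 and, on C2, a benzene ring that carries a chlorine next to the point of attachment. The product is a five-membered ring with one nitrogen in it, and neither formal charge remains. That ring runs through C4, N9, C6, C2 and C7, with a double bond drawn between C4 and N9 and another between C7 and C2. Two bonds form: C4-C7 and C6-C2.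

The forecaster reasoned that C6 should be a strongly nucleophilic end and that C4 should behave like a carbene. It expected such a reactive dipole to add readily to a triple bond that has no activating group. The forecaster thought that substituents on both alkyne carbons would add some cost, above all the aryl ring at C2. The forecaster judged that one figure above the separated molecules should do for the barrier. For the geometry, the forecaster expected the contact from C4 to the methyl-bearing C7 to be the shorter one, with C6 reaching the aryl-bearing C2 at a longer distance. It reasoned that a very reactive dipole and an exothermic ring closure should give an early transition state with both forming bonds still long. The forecaster assigned each of the two bonds its own length on that reasoning.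

Now the calculation, beginning with how its energies are counted: barriers are counted from the separated molecules; unless something else is named they are given in electronic energy, in the gas phase, at ωB97M-V/def2-TZVP//B3LYP-D3(BJ)/def2-SVP. The saddle point between the two sides has a single imaginary frequency of 300i cm-1, and along the path the bonds change in one stage. Over the whole step the calculation arrives at a reaction energy in electronic energy between the separate, relaxed molecules of the two sides at ωB97M-V/def2-TZVP//B3LYP-D3(BJ)/def2-SVP in the gas phase that comes to -95.2 kcal/mol.

Next comes the price of bringing the two molecules into their shapes at the saddle point, and what they get back from each other. The 8.9 kcal/mol of electronic energy to distort partner A, the 7.8 kcal/mol of electronic energy to distort partner B and the electronic interaction energy of -12.3 kcal/mol between them add up to the barrier of 4.4 kcal/mol in electronic energy above the separated molecules at B3LYP-D3(BJ)/def2-SVP in the gas phase. Of the two partners, the electronic distortion energy of partner B at B3LYP-D3(BJ)/def2-SVP in the gas phase, 7.8 kcal/mol, is smaller than that of partner A, 8.9 kcal/mol.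

Now the height of the climb, method by method. On the geometries optimised at B3LYP-D3(BJ)/def2-SVP, the saddle point's and those of the minima on both sides, the barrier in electronic energy above the separated molecules in the gas phase comes to 4.4 kcal/mol at B3LYP-D3(BJ)/def2-SVP, 11.5 kcal/mol at B3LYP/6-31G(d), 3.4 kcal/mol at B3LYP-D3(BJ)/6-31G(d), 8.2 kcal/mol at ωB97X-D/6-311+G(d,p) and 8.1 kcal/mol at ωB97M-V/def2-TZVP. The blind forecast of 11.0 kcal/mol for the barrier in electronic energy above the separated molecules at ωB97M-V/def2-TZVP//B3LYP-D3(BJ)/def2-SVP in the gas phase was 2.9 kcal/mol too high.

The distances at the saddle point are the next question. The optimised structure has a C4-C7 distance of 2.33 Å at the transition state. The forecast of 2.30 Å for C4-C7 was 0.03 Å too short, which counts as a hit. The other new bond stands in the same structure as a C6-C2 distance of 2.63 Å. The forecast of 2.55 Å for C6-C2 was 0.08 Å too short, which counts as a hit. The ring closure ends with a C4-C7 distance of 1.49 Å at the product end of the path and a C6-C2 distance of 1.51 Å. In the motion across the saddle point, C4-C7 makes up 49% of the stretching of the two forming bonds in the imaginary mode, and C6-C2 makes up 51% of the stretching of the two forming bonds in the imaginary mode.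

What about the orbitals of the separated molecules? The gap from the HOMO of partner B to the LUMO of partner A at B3LYP-D3(BJ)/def2-SVP, 6.2 eV, is larger than the gap from the HOMO of partner A to the LUMO of partner B at B3LYP-D3(BJ)/def2-SVP, 4.2 eV.

The electrons at the saddle point come next. By bond order is meant the Wiberg bond order in the IAO basis, by charge the IAO charge, at B3LYP-D3(BJ)/def2-SVP. Between the two molecules, partner A has given up 0.17 e of charge at the transition state, and partner B has taken up 0.17 e of charge at the transition state. The new bonds at that point appear as C4-C7 with a bond order of 0.24 at the transition state and C6-C2 with a bond order of 0.16. C4-C7 has covered 22% of the way to its product bond order, and C6-C2 has covered 15% of the way to its product bond order. The two forming bonds have made 19% of their change in bond order on average. As to where the saddle point lies along the path, the blind forecast that the transition state would be early holds: the saddle point is early.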